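Which bonds change in the step below, and what sits at its reacting atoms?

Drawn with labels, the step is `CC(=O)c1ccc([C:2]#[N+:4][CH-:6]/[CH:8]=[CH:7]/C)cc1>>CC(=O)c1ccc([C:2]2=[N:4][CH:6]=[CH:8][C@H:7]2C)cc1`. On the left, C2 bears a benzene ring with an acetyl group para to it, and C7, at the end of the chain, bears a methyl group and one hydrogen. As drawn, from left to right, this step is a 1,5-electrocyclisation of a C-vinyl nitrile ylide.

The reactant is an open chain running through C2, N4, C6, C8 and C7. C2 is triply bonded to N4, which carries the formal positive charge. N4 is singly bonded to C6, which carries one hydrogen and the formal negative charge. C6 is singly bonded to C8, and C8 is joined to C7 by a double bond, drawn E.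

The product is a neutral five-membered ring made up of one nitrogen and four carbons, in the order C2, N4, C6, C8, C7. The new bond on the product side is C2-C7, and it closes this ring. No pair of atoms bonded in the reactant is apart in the product. C2-N4 drops to a double bond. C8-C7 drops to a single bond. C6-C8 rises to a double bond. In the product, C2 is a ring carbon bearing the benzene ring and no hydrogen. C7 is bonded to C2, C8, the methyl group and one hydrogen, and it is drawn as a stereocentre with one defined configuration. C6 and C8 each carry one hydrogen.

Each reaction energy is taken between the reactant and the product, each at its lowest located minimum; one set of geometries, optimised at B3LYP-D3(BJ)/def2-SVP, serves both levels; the energies are electronic, in the gas phase. For this step the calculation gives a reaction energy of -45.2 kcal/mol at M06-2X/def2-TZVP and of -49.4 kcal/mol at ωB97M-V/def2-TZVP: the reaction energy shifts by -4.2 kcal/mol. In this class, with 145 steps counted, the shift has a median of -3.9 kcal/mol, eight of ten from -4.3 kcal/mol to -3.1 kcal/mol; this step is among those counted and lies inside that span. Given a further step of the class, take 3.9 kcal/mol off the value at M06-2X/def2-TZVP, and the result estimates that step's reaction energy at ωB97M-V/def2-TZVP, usually to within 0.8 kcal/mol, that span's farthest reach from its median; it is the shift's spread that the margin measures: how near either level comes to the true value is another matter. Applied to this step, the rule turns -45.2 kcal/mol into -49.1 kcal/mol (less 3.9 kcal/mol); at ωB97M-V/def2-TZVP the calculation gives -49.4 kcal/mol; the two values lie 0.3 kcal/mol apart, inside the margin; if the 3.9 kcal/mol is left out, the gap comes to 4.2 kcal/mol.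

How often such an estimate holds was counted on some computed cases of the class; for further cases it may hold less often.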